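`C[C@@H:6]([O:3][CH:2]=[CH2:1])[C:5]#[C:7]c1ccccc1`

I start with the ring. Six atoms take part in it: C1, C2, O3, C6, C5 and C7. Let me walk round it in the reactant, `[CH2:1]=[CH:2][O:3][C@H:6](C)[C:5]#[C:7]c1ccccc1`. C1 and C2 are the vinyl end, joined by a double bond. C2 carries O3. O3 is bonded to C6, and C6 carries a methyl group and a hydrogen. C6 is bonded to C5, and C5 is triple-bonded to C7. C7 bears the phenyl ring. Between C7 and C1 the ring is open, and that gap is where the new bond goes.

Now the other end, `C[CH:6]=[C:5]=[C:7]([CH2:1][CH:2]=[O:3])c1ccccc1`. I read the changes off one at a time. C1-C7 forms. O3-C6 breaks. C2-O3 rises to a double bond. C1-C2 drops to a single bond. C6-C5 rises to a double bond. C5-C7 goes from a triple bond to a double bond. That leaves C6, C5 and C7 as an allene and puts an aldehyde group at C2. No bond of the methyl group or of the phenyl ring changes. That is my map.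

Four things are open. How high is the barrier? Where on the path does the transition state lie? Do C1-C7 and O3-C6 change together, or one after the other? And does the path pause at an intermediate on the way, or run straight through?

I need my conventions now. What follows is electronic energy at B3LYP-D3(BJ)/def2-SVP in the gas phase wherever nothing else is named, with each barrier counted from the minimum at the reactant end of the path. The charges are IAO charges and the bond orders are of Wiberg's kind, in the IAO basis.

I commit to following two of the six bonds: C1-C7, the one that forms, and O3-C6, the one that breaks. I walk the path from the reactant end with my eyes on the gap at C1 and on the link between O3 and C6. At 27% of the stretch of the path in which the bonds change the electronic energy at B3LYP-D3(BJ)/def2-SVP in the gas phase is 24.4 kcal/mol above the minimum at the reactant end of the path, with C1-C7 at 2.44 Å (bond order 0.16), O3-C6 at 1.78 Å (0.58).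

I move on to the top of the climb. The transition state lies at 38% of the stretch of the path in which the bonds change. Judged by how far the bond changes have come, the transition state is central. How high is that top? The calculation finds a barrier in electronic energy above the minimum at the reactant end of the path at B3LYP-D3(BJ)/def2-SVP in the gas phase that comes to 26.1 kcal/mol. Right beside it stands a barrier in electronic energy above the minimum at the reactant end of the path at ωB97M-V/def2-TZVP//B3LYP-D3(BJ)/def2-SVP in the gas phase that comes to 32.1 kcal/mol.

Now the two bonds at the saddle point. Which of them has come further there? O3-C6 is further along than C1-C7 at the transition state. And where does each one pass the middle of its change? O3-C6 reaches half of its change at 35% of the stretch of the path in which the bonds change, and C1-C7 reaches half of its change at 54% of that stretch.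

I step over the top and look at the same two bonds on the far side. At 48% of the stretch of the path in which the bonds change the electronic energy at B3LYP-D3(BJ)/def2-SVP in the gas phase is 24.9 kcal/mol above the minimum at the reactant end of the path, with C1-C7 at 2.20 Å (bond order 0.40), O3-C6 at 2.01 Å (0.29).

One question remains, the one about an intermediate. The path runs in one stage.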